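`[CH:9]#[N+:3][O-:2].C[C:4](C(F)(F)F)=[O:6]>>C[C@@:4]1(C(F)(F)F)[O:2][N:3]=[CH:9][O:6]1`

`FC(F)(F)[C:9]#[N+:3][O-:2].C[C:4](C(F)(F)F)=[O:6]>>C[C@:4]1(C(F)(F)F)[O:2][N:3]=[C:9](C(F)(F)F)[O:6]1`

Taken from left to right as drawn, each of the two reactions is a 1,3-dipolar cycloaddition of a nitrile oxide to a carbonyl group.

A single group separates the two structures: C9 carries a hydrogen atom in the hydrogen member and a trifluoromethyl group in the trifluoromethyl member. The left-hand side of each reaction holds two molecules. One is the nitrile oxide, in which C9 is triple-bonded to N3 and N3 is bonded to O2, with a formal positive charge on N3 and a formal negative charge on O2. The other, identical in both members, is a ketone whose carbonyl carbon C4 bears a methyl group and a trifluoromethyl group and is double-bonded to O6. The right-hand side of each reaction holds one uncharged molecule, a five-membered ring running C4, O2, N3, C9, O6 and back to C4. This ring has two bonds that the left-hand side lacks: C9-O6 and O2-C4. No link between two atoms is gone. The triple bond C9-N3 is a double bond on the right-hand side, and O6-C4 drops to a single bond. The changed group stands directly on C9, an atom whose bonds change, on both sides: at the carbon end of the nitrile oxide on the left, and on the ring carbon between N3 and O6 on the right.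

Right-hand side less left-hand side, taken between the separate, relaxed molecules of the two sides: that is either member's reaction energy; the same structures, those optimised at B3LYP-D3(BJ)/def2-SVP, are used at both levels; the four reaction energies are electronic energies, computed for the gas phase; reaction energies are ranked with their signs, the more negative being the lower, and not ranked at 1.0 kcal/mol or less apart. Taken at B3LYP-D3(BJ)/def2-SVP, the reaction energy is -34.8 kcal/mol in the hydrogen member's case and -36.5 kcal/mol in the trifluoromethyl member's: the trifluoromethyl member is lower in reaction energy by 1.7 kcal/mol. The hydrogen member's reaction energy at B3LYP-D3(BJ)/def2-TZVP amounts to -30.6 kcal/mol, the trifluoromethyl member's to -31.6 kcal/mol; the two differ by 1.0 kcal/mol: too close to call. On paper, the trifluoromethyl member's reaction forwards and the hydrogen member's backwards add up to an exchange, whose energy is the trifluoromethyl member's reaction energy less the hydrogen member's. The hydrogen member's reaction energy shifts by +4.2 kcal/mol between B3LYP-D3(BJ)/def2-SVP and B3LYP-D3(BJ)/def2-TZVP; the trifluoromethyl member's shifts by +4.9 kcal/mol; with its sign, the difference is -1.7 kcal/mol before and -1.0 kcal/mol after the change, 0.7 kcal/mol apart. In this class, where 42 pairs of 42 reactions are counted, 0.5 kcal/mol is the median size of a difference's change, 3.7 kcal/mol that of a reaction energy's shift; in eight pairs out of ten the change is 0.8 kcal/mol or less; for the 40 pairs that can be ranked at B3LYP-D3(BJ)/def2-SVP, the ranking at B3LYP-D3(BJ)/def2-TZVP is the same in 35, reversed in none and too close to call in 5; this pair was itself counted for the class. If a pair is a new one of this class, the difference at B3LYP-D3(BJ)/def2-TZVP can be put equal to the one at B3LYP-D3(BJ)/def2-SVP, a rule that is off by 0.8 kcal/mol or less eight times out of ten; the lower member stays the lower in 35 of 40 pairs that can be ranked; for a single reaction energy the median shift is 3.7 kcal/mol: at least twice a difference's 0.5 kcal/mol; the counts compare one setting with the other and give no verdict on either level. This pair: a change of 0.7 kcal/mol in the difference, within the 0.8 kcal/mol that covers eight pairs in ten; at B3LYP-D3(BJ)/def2-SVP the lower reaction energy belongs to the trifluoromethyl member; at B3LYP-D3(BJ)/def2-TZVP the call is too close.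

How often such an estimate holds was counted on some computed cases of the class; for further cases it may hold less often.

On the same geometries the more reliable ωB97M-V/def2-TZVP gives reaction energies of -41.4 kcal/mol for the hydrogen member and -44.1 kcal/mol for the trifluoromethyl member. By those values the trifluoromethyl member has the lower reaction energy.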